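`C=[CH:7]C.N[N:1](N)[CH:9]=O`

What does a second amino group on N1 do to a four-atom exchange in which N1 itself changes partners? Look at the two reactions with me. The amino member is `C=[CH:7]C.N[N:1](N)[CH:9]=O>>C=[C:7](C)[N:1](N)N.O=[CH2:9]`, and the hydrogen member is `C=[CH:7]C.N[NH:1][CH:9]=O>>C=[C:7](C)[NH:1]N.O=[CH2:9]`. The alkene `C=CC` is common to both. The other reactant is `N[N:1](N)[CH:9]=O` in one case and `N[NH:1][CH:9]=O` in the other. Where does the varied group sit? Directly on N1, an atom that gives up one bond and takes on another.

Read the changes off the drawn structures. C7-H7 breaks and N1-C9 breaks. C7-N1 forms and H7-C9 forms. The reacting atoms make a ring of four at the saddle point. You can now put the open questions. How high is each barrier? How long are the bonds to N1 at each saddle point, and how long is the one to the hydrogen?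

For the energies you need a convention: what follows is electronic energy at B3LYP-D3/TZVP in the gas phase wherever nothing else is named, with each barrier counted from the separate reactants, each as the data set optimised it on its own. The energies are the RGD1 data set's own, at B3LYP-D3/TZVP; the set assigned each saddle point to its reaction with a trained classifier and reports no path followed from any of them at a DFT level; bond orders and charges are ours, at B3LYP-D3(BJ)/def2-SVP on the data set's geometries. With that in hand, take the barriers: from the hydrogen member to the amino member the barrier in electronic energy at B3LYP-D3/TZVP in the gas phase (above the separate reactants, each as the data set optimised it on its own) goes down by 7.5 kcal/mol, from 82.0 kcal/mol to 74.5 kcal/mol.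

Now the two saddle points, bond by bond. The group stands on N1. Ask about the new bond to N1: C7-N1 at the transition state of the hydrogen member, 1.56 Å, is shorter than that bond at the transition state of the amino member, 1.61 Å. And the remaining quantities around the ring? Here the two members are about the same in the C7-H7 distance, the N1-C9 distance, the mean share of their change in bond order that the four forming and breaking bonds have made and the synchronicity, all at the transition state.

A word on terms before you ask how far the bonds have come: by bond order is meant the Wiberg bond order in the IAO basis, at B3LYP-D3(BJ)/def2-SVP on the data set's geometries. In the one member, at the transition state of the amino member, H7-C9 is less advanced than C7-N1, and C7-N1 is further along than C7-H7 at the transition state of the amino member. In the other, C7-N1 is further along than H7-C9 at the transition state of the hydrogen member, and at the transition state of the hydrogen member, C7-N1 is further along than C7-H7. Where does each saddle point lie between its two sides? The bond orders say that the transition state is central in both members.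

What about the products? For them the reaction energy in electronic energy at B3LYP-D3/TZVP in the gas phase (between the molecules of the two sides, each as the data set optimised it on its own) for the hydrogen member, 23.3 kcal/mol, is higher than that for the amino member, 17.9 kcal/mol.

One bond remains, the one from H7 to the formyl carbon: H7-C9 at the transition state of the amino member, 1.56 Å, is shorter than that bond at the transition state of the hydrogen member, 1.65 Å. Which H7-C9 distance goes with which barrier in this pair?

In this pair the lower barrier in electronic energy at B3LYP-D3/TZVP in the gas phase goes with the shorter H7-C9 distance at the transition state. A second calculation, at the more reliable ωB97M-V/def2-TZVP//B3LYP-D3(BJ)/def2-SVP and with each molecule at its lowest located minimum, gives reaction energies of +19.0 kcal/mol for the hydrogen member and +20.3 kcal/mol for the amino member. By those values the hydrogen member has the lower reaction energy, the reverse of the order found above. That calculation also gives barriers of 83.7 kcal/mol for the hydrogen member and 81.0 kcal/mol for the amino member.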